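In `c1ccc(O[C:6]([CH2:3][CH2:1][CH:7]=[CH2:8])=[CH2:9])cc1>>c1ccc(O[C:6](=[CH2:3])[CH2:9][CH2:8][CH:7]=[CH2:1])cc1` a phenoxy group, attached through its oxygen, sits on C6, and it is the only substituent on the six reacting carbons. C6 carries a double bond to the terminal methylene carbon C9 and a single bond to the methylene carbon C3. C3 is joined to a second methylene carbon, C1, and C1 is joined to C7. C7 bears one hydrogen and a double bond to the terminal methylene carbon C8. The six carbons thus form an open chain, C9, C6, C3, C1, C7, C8, with a double bond at each end and the single bond C1-C3 in the middle.

The two chain ends, C8 and C9, are the atoms that become bonded on the product side. C8-C9 forms and C1-C3 breaks. C7-C1 rises to a double bond, and so does C3-C6. C8-C7 drops to a single bond, and so does C6-C9. On the product side C1 and C3 are the terminal methylene carbons, while C8 and C9 are methylene carbons inside the chain. The phenoxy group stays intact on C6 as drawn. With the labels erased, both sides read `C=CCCC(=C)Oc1ccccc1`, so the compound turns into itself and only the positions of the labelled carbons differ. At the saddle point the reacting atoms form a ring of six atoms with a boat shape.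

How high is this saddle point above the reactant end of the path?

No structure was relaxed in a solvent: each number there rests on single points at the gas-phase geometries and is set against the gas phase; energies are electronic, at B3LYP-D3(BJ)/def2-SVP, the barrier counted from the minimum at the reactant end of the path; 0.5 kcal/mol or less counts as about the same. For this boat saddle point the calculation gives a barrier of 38.1 kcal/mol in the gas phase. In the conductor-like model acetonitrile lowers the barrier by 0.2 kcal/mol and toluene lowers it by 0.1 kcal/mol: both count as about the same as in the gas phase. In SMD acetonitrile lowers the barrier by 0.3 kcal/mol and toluene lowers it by 0.2 kcal/mol: both count as about the same as in the gas phase. For each solvent the two continuum models, the conductor-like one and SMD, give barriers within 0.5 kcal/mol of each other. Charges are IAO charges. The labelled atoms are the six chain carbons C1, C3, C6, C7, C8 and C9 as drawn, at which C8-C9 forms, C1-C3 breaks, C7-C1 and C3-C6 rise to double bonds, and C8-C7 and C6-C9 drop to single bonds. Signs aside, the labelled atoms bear about as much charge at the transition state as at the reactant end of the path. In every 100 steps computed alike whose labelled atoms bear about as much charge, signs aside, at the transition state, acetonitrile in the conductor-like model lowers the barrier in 54, raises it in 13 and leaves it about the same in 33: this step belongs to the 33 with about the same barrier; in SMD acetonitrile leaves this step's barrier about the same.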